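Look at what the two molecules bring with them. In the azide `FC(F)(F)c1ccc([N:5]=[N+:2]=[N-:3])cc1`, N5 carries the aryl ring, and that ring bears a trifluoromethyl group para to N5. N2 stands in the middle of the chain, and N3 at its end carries no substituent. In the alkyne `C[C:7]#[C:8]Br`, C7 carries a methyl group and C8 carries the bromine. What do you have, then? Two ends on the azide, one substituted and one bare, and two ends on the alkyne, one with methyl and one with bromine. Each end of the azide can meet either end of the alkyne, and that gives two pairings: your two paths.

Take the path with the bromo-bearing carbon at terminal nitrogen: `FC(F)(F)c1ccc([N:5]=[N+:2]=[N-:3])cc1.C[C:7]#[C:8]Br>>C[c:7]1[n:5](-c2ccc(C(F)(F)F)cc2)[n:2][n:3][c:8]1Br`. Here N5-C7 forms and N3-C8 forms, and in the product `Cc1c(Br)nnn1-c1ccc(C(F)(F)F)cc1` the methyl-bearing carbon is bonded to the aryl-bearing nitrogen. Now the path with the bromo-bearing carbon at substituted nitrogen: `FC(F)(F)c1ccc([N:5]=[N+:2]=[N-:3])cc1.C[C:7]#[C:8]Br>>C[c:7]1[n:3][n:2][n:5](-c2ccc(C(F)(F)F)cc2)[c:8]1Br`. Here N5-C8 forms and N3-C7 forms, and in the product `Cc1nnn(-c2ccc(C(F)(F)F)cc2)c1Br` the bromine sits on the carbon next to the aryl-bearing nitrogen. Both products hold a five-membered ring, built from the same atoms. Only the pairing differs.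

What do you want to know about this fork? How high is the barrier on each path? Can the calculation name one path over the other? And at the two transition states, where does the charge sit, and how do the new bonds stand to each other?

A word on terms comes in here: by bond order is meant the Wiberg bond order in the IAO basis, by charge the IAO charge, at B3LYP-D3(BJ)/def2-SVP. Walk the path with the bromo-bearing carbon at terminal nitrogen to its transition state and look at the two alkyne carbons. The calculation has 0.00 e on C7 at the transition state of the bromo-bearing carbon at terminal nitrogen path beside -0.20 e on C8. Now turn to the rival transition state, on the path with the bromo-bearing carbon at substituted nitrogen. Its optimised structure carries -0.03 e on C7 at the transition state of the bromo-bearing carbon at substituted nitrogen path beside -0.18 e on C8.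

How high are the two barriers? You need one convention for energies now: energies are given in electronic energy at ωB97M-V/def2-TZVP//B3LYP-D3(BJ)/def2-SVP in the gas phase, unless something else is named, and a barrier is counted from the separated molecules. Each path has its barrier, and the barrier in electronic energy above the separated molecules at ωB97M-V/def2-TZVP//B3LYP-D3(BJ)/def2-SVP in the gas phase on the bromo-bearing carbon at substituted nitrogen path, 21.4 kcal/mol, and that on the bromo-bearing carbon at terminal nitrogen path, 21.6 kcal/mol, are about the same. Put as a gap, the barrier in electronic energy above the separated molecules at ωB97M-V/def2-TZVP//B3LYP-D3(BJ)/def2-SVP in the gas phase of the bromo-bearing carbon at terminal nitrogen path and that of the bromo-bearing carbon at substituted nitrogen path lie 0.2 kcal/mol apart, which counts as about the same. Can you name a path from this? The bromo-bearing carbon at substituted nitrogen path and the bromo-bearing carbon at terminal nitrogen path lie too close to name a winner.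

What, then, sets the two transition states apart? Start with the bare end of the azide, N3, where a new bond forms on each path. Here, the charge on N3 at the transition state of the bromo-bearing carbon at terminal nitrogen path, -0.11 e, is more positive than that at the transition state of the bromo-bearing carbon at substituted nitrogen path, -0.14 e. And how do the two new bonds stand to each other? At the transition state of the bromo-bearing carbon at terminal nitrogen path, N3-C8 and N5-C7 are about equally far along. Likewise, at the transition state of the bromo-bearing carbon at substituted nitrogen path, N3-C7 and N5-C8 are about equally far along. Where along the reaction do these saddle points stand? The transition state is early in both paths. Set side by side, the two paths are about the same in the mean share of their change in bond order that the two forming bonds have made, the charge on N5 and the synchronicity, all at the transition state.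

Then the products: what does each side of the fork come to? The reaction energy in electronic energy between the separate, relaxed molecules of the two sides at ωB97M-V/def2-TZVP//B3LYP-D3(BJ)/def2-SVP in the gas phase on the bromo-bearing carbon at terminal nitrogen path, -73.3 kcal/mol, is lower than that on the bromo-bearing carbon at substituted nitrogen path, -71.5 kcal/mol. You can set another pair of barriers beside those you have seen: the barrier in electronic energy above the separated molecules at B3LYP-D3(BJ)/def2-SVP in the gas phase on the bromo-bearing carbon at substituted nitrogen path, 15.4 kcal/mol, and that on the bromo-bearing carbon at terminal nitrogen path, 16.2 kcal/mol, are about the same.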